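Reading `O=C1CC[N+:7](=[CH2:6])[N-:5]1.C[C:3]#[C:9]CO>>C[C:3]1=[C:9](CO)[CH2:6][N:7]2CCC(=O)[N:5]21` for the groups at the reacting atoms: N5 carries the formal negative charge and sits next to the ring carbonyl carbon. Its neighbour N7 carries the formal positive charge, is bonded to a ring methylene group, and holds the exocyclic methylene carbon C6 by a double bond. In the alkyne, C3 bears a methyl group and C9 bears a hydroxymethyl group. As drawn, from left to right, this step is a 1,3-dipolar cycloaddition of an azomethine imine to an alkyne.

The three-atom unit C6, N7, N5 lies in the five-membered ring's side of the picture only through N7 and N5; C6 stands outside that ring. Two bonds form: C6-C9 joins the methylene carbon to the hydroxymethyl-bearing alkyne carbon, and N5-C3 joins the anionic nitrogen to the methyl-bearing alkyne carbon. C6-N7 drops to a single bond, and C9-C3 drops to a double bond. What is new in the product is a second five-membered ring, made of N5, N7, C6, C9 and C3, which shares the two nitrogens with the first ring, and neither nitrogen carries a formal charge any more.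

The geometries come from B3LYP-D3(BJ)/def2-SVP; the barriers, electronic energies in the gas phase, count from the separated molecules. Between B3LYP/def2-SVP and B3LYP-D3(BJ)/def2-SVP this step's barrier moves by -8.7 kcal/mol: from 11.7 kcal/mol to 3.0 kcal/mol. Computed alike, 392 steps of its class show a median move of -8.6 kcal/mol; the middle eight tenths reach from -10.1 kcal/mol to -7.3 kcal/mol: this step lies inside that span. Take the barrier at B3LYP/def2-SVP of a next step computed alike and add the median of its class; the barrier at B3LYP-D3(BJ)/def2-SVP should lie within 1.5 kcal/mol of that: eight of ten or more of the counted steps lay inside. Taken as it is, this step's barrier at B3LYP/def2-SVP misses the one at B3LYP-D3(BJ)/def2-SVP by 8.7 kcal/mol; with the median added the sum reads 3.1 kcal/mol and misses by 0.1 kcal/mol: within the allowance. This step belongs to the 392 steps counted.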